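`C[S@:7](=[O:6])[CH2:9][CH2:8]c1cccc(F)c1>>C[S:7][OH:6].Fc1cccc([CH:8]=[CH2:9])c1`

`COc1ccccc1[CH2:8][CH2:9][S@@:7](C)=[O:6]>>COc1ccccc1[CH:8]=[CH2:9].C[S:7][OH:6]`

The two reactions drawn here belong to one class: read from left to right, each is a sulfoxide syn elimination.

The single change in constitution between the two structures is the ring on C8: the 3-fluorophenyl member has a 3-fluorophenyl group there, the 2-methoxyphenyl member a 2-methoxyphenyl group. The rest of the two starting materials is drawn alike, apart from opposite configurations at S7, which do not affect the barriers, as S7 is the only stereocentre. Each is a methyl sulfoxide: sulfur S7 carries a methyl group, a double bond to oxygen O6 and a two-carbon chain, with C9 bound to S7, and C8 bound to C9 and to the ring. H8 is one of the hydrogens on C8. In both members, H8-O6 forms, H8-C8 breaks and C9-S7 breaks, while C8-C9 rises to a double bond and S7-O6 drops to a single bond. The changed group stands directly on C8, an atom whose bond to H8 breaks. Within that group, the fluorine sits on the ring carbon two bonds away from the carbon attached to C8, and the methoxy group sits on the ring carbon next to that attached carbon. One product of each member is the ring carrying a vinyl group made of C8 and C9. The other, shared by both members, is a small molecule with the methyl group on S7, S7 bound to O6, and the former H8 on O6.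

For either member a barrier is the height above the reactant at its lowest located minimum; the barriers are given in electronic energy, all of them at B3LYP-D3(BJ)/def2-SVP; a gap is called only where it is larger than 1.0 kcal/mol; one set of geometries, from the gas phase, serves both media. In the gas phase the calculation gives 23.3 kcal/mol for the 3-fluorophenyl member and 25.2 kcal/mol for the 2-methoxyphenyl member; between the two lies a gap of 1.9 kcal/mol, the 3-fluorophenyl member being the lower. In a conductor-like polarizable continuum model of toluene one finds a barrier of 24.3 kcal/mol for the 3-fluorophenyl member and of 26.1 kcal/mol for the 2-methoxyphenyl member, a gap of 1.8 kcal/mol with the 3-fluorophenyl member as the lower. Between the gas phase and the conductor-like model of toluene the two barriers move by +1.0 kcal/mol (the 3-fluorophenyl member) and +0.9 kcal/mol (the 2-methoxyphenyl member); taken as the 2-methoxyphenyl member's barrier less the 3-fluorophenyl member's, the gap is +1.9 kcal/mol in the gas phase and +1.8 kcal/mol in the conductor-like model of toluene, a move of 0.1 kcal/mol. Across 74 counted pairs of 69 reactions in this class, the sizes of the moves have these medians: 1.0 kcal/mol for a barrier, 0.3 kcal/mol for a gap; for eight of ten gaps the move is 0.8 kcal/mol or less; where the gap is called in the gas phase, in 59 pairs, the order holds in the conductor-like model of toluene in 54, turns in none and is too close to call in 5; the count takes in this pair too. As for a further pair of this class, the estimate of the gap in the conductor-like model of toluene is the gap in the gas phase, to within 0.8 kcal/mol in eight cases of ten; the barriers themselves move at least twice as far: 1.0 kcal/mol in the median against 0.3 kcal/mol; how true the continuum model is lies outside these numbers. Worked on this pair: a move of 0.1 kcal/mol, within the allowance of 0.8 kcal/mol; the order of the two holds, with the 3-fluorophenyl member the lower in the gas phase as in the conductor-like model of toluene.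

How often such an estimate holds was counted on some computed cases of the class; for further cases it may hold less often.

The gas-phase barriers are better taken from ωB97M-V/def2-TZVP, which on the same geometries gives 34.1 kcal/mol for the 3-fluorophenyl member and 36.6 kcal/mol for the 2-methoxyphenyl member.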